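`COCc1cccc[c:1]1[N+:4]#[C-:9]>>COCc1cccc[c:1]1[C:9]#[N:4]`

`c1ccc(-c2cccc[c:1]2[N+:4]#[C-:9])cc1>>c1ccc(-c2cccc[c:1]2[C:9]#[N:4])cc1`

Read from left to right, both reactions drawn here are of one class: each is a rearrangement of an isocyanide to a nitrile.

The methoxymethyl member and the phenyl member share the same core: a benzene ring whose carbon C1 carries an isocyanide group, attached through its nitrogen N4, with carbon C9 as the terminal atom. As drawn, N4 has a formal plus charge, C9 has a formal minus charge, and a triple bond joins the two. In both reactions the C1-C9 bond forms and the C1-N4 bond breaks. The two-atom unit stays in one piece and swaps ends on the ring, and the formal charges are gone from the drawing. The one group that changes sits on the ring carbon next to C1, so it is a neighbour of the atom that gains one bond and loses another. In the methoxymethyl member this group is a methylene carbon on the ring, then an ether oxygen, then a methyl group. In the phenyl member it is a second benzene ring, joined directly to the first by a single bond. The products are two benzonitriles, with C9 as the cyano carbon and N4 as the terminal cyano nitrogen.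

Which barrier is the lower is said only for gaps over 1.0 kcal/mol; the barriers are given in electronic energy, all of them at B3LYP-D3(BJ)/def2-SVP; for either member a barrier is the height above the reactant at its lowest located minimum; the geometries come from the gas phase for both media.

In the gas phase one finds a barrier of 40.9 kcal/mol for the methoxymethyl member and of 42.2 kcal/mol for the phenyl member; between the two lies a gap of 1.3 kcal/mol, the methoxymethyl member being the lower.

In a conductor-like polarizable continuum model of acetonitrile the calculation gives 41.4 kcal/mol for the methoxymethyl member and 42.7 kcal/mol for the phenyl member; the gap is 1.3 kcal/mol, and the lower barrier is the methoxymethyl member's.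

Between the gas phase and the conductor-like model of acetonitrile the two barriers move by +0.5 kcal/mol (the methoxymethyl member) and +0.5 kcal/mol (the phenyl member): taken as the phenyl member's barrier less the methoxymethyl member's, the gap is +1.3 kcal/mol before the change and after, the same to the tenth.

Over 134 counted pairs, made of 132 reactions of this class, barriers move by 0.5 kcal/mol in the median, gaps by 0.2 kcal/mol, each taken without its sign; in eight of ten pairs the gap moves by 0.4 kcal/mol at most; the order that is called in the gas phase, in 17 pairs, stands in the conductor-like model of acetonitrile in 9, is turned round in none and is too close to call in 8; the count takes in this pair too.

Where a further pair of the class comes in, the gap in the gas phase carries over to the conductor-like model of acetonitrile as it is, within 0.4 kcal/mol in eight cases of ten; a barrier by itself moves by 0.5 kcal/mol in the median, at least twice as far as a gap (0.2 kcal/mol); how true the continuum model is lies outside these numbers.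

Worked on this pair: a move of 0.0 kcal/mol, within the allowance of 0.4 kcal/mol; the order of the two holds, with the methoxymethyl member the lower in the gas phase as in the conductor-like model of acetonitrile.

How often such an estimate holds was counted on some computed cases of the class; for further cases it may hold less often.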